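`Clc1cccc([N:3]=[N+:7]=[N-:6])c1.C[C:9]1=[CH:5]C1>>C[C@@:9]12C[C@@H:5]1[N:3](c1cccc(Cl)c1)[N:7]=[N:6]2`

`CC(C)[N:3]=[N+:7]=[N-:6].C[C:9]1=[CH:5]C1>>CC(C)[N:3]1[N:7]=[N:6][C@@:9]2(C)C[C@@H:5]12`

Taken from left to right as drawn, the one reaction is a 1,3-dipolar cycloaddition of an azide to an alkene and so is the other.

The single change between the two structures is the group on N3: a 3-chlorophenyl ring in the 3-chlorophenyl member, an isopropyl group in the isopropyl member. The left-hand side of each reaction holds two separate molecules. One is the azide, a chain of N3, N7 and N6 in which N7 is doubly bonded to both neighbours and carries a positive formal charge, with a negative one on N6. The other is a three-membered carbon ring with a double bond C5-C9 and a methyl group on C9. The right-hand side holds one molecule, in which a five-membered ring of N3, N7, N6, C9 and C5 shares the C5-C9 edge with the three-membered ring. Two bonds form in both members, N3-C5 and N6-C9. N3-N7 drops to a single bond, C5-C9 drops to a single bond, and the formal charges are gone. On both sides the changed group stands directly on N3, an atom whose bonds change: at the end of the azide chain on the left, in the five-membered ring on the right. The chlorine of the 3-chlorophenyl member lies further off, on the aryl ring.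

Both reaction energies are defined alike: the difference between the separate, relaxed molecules of the two sides, with the left-hand side subtracted; the four numbers rest on the structures optimised at B3LYP-D3(BJ)/def2-SVP; a difference of 1.0 kcal/mol or less is too close to call; above that, the lower reaction energy is the more negative or less positive one; what is compared throughout is the electronic reaction energy in the gas phase.

The reaction energies at B3LYP-D3(BJ)/def2-SVP are -52.9 kcal/mol (the 3-chlorophenyl member) and -51.7 kcal/mol (the isopropyl member), so that the 3-chlorophenyl member lies 1.2 kcal/mol lower.

At ωB97M-V/def2-TZVP the 3-chlorophenyl member shows a reaction energy of -56.0 kcal/mol, the isopropyl member one of -54.4 kcal/mol: a difference of 1.6 kcal/mol, and the 3-chlorophenyl member lies lower.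

The difference, the isopropyl member's reaction energy less the 3-chlorophenyl member's, is what a formal exchange would cost or give: the isopropyl member's reaction forwards together with the 3-chlorophenyl member's backwards.

The step from B3LYP-D3(BJ)/def2-SVP to ωB97M-V/def2-TZVP changes the reaction energy of the 3-chlorophenyl member by -3.1 kcal/mol and that of the isopropyl member by -2.7 kcal/mol; the difference was +1.2 kcal/mol and becomes +1.6 kcal/mol: a change of 0.4 kcal/mol.

The count for this class covers 490 pairs built from 505 reactions: a reaction energy shifts by 2.9 kcal/mol in the median, a difference by 0.4 kcal/mol (sizes only); eight in ten differences change by 0.9 kcal/mol at most; of 350 pairs with a lower member at B3LYP-D3(BJ)/def2-SVP, that member is still the lower at ωB97M-V/def2-TZVP in 297, the other one in 3, and the call is too close in 50; this pair was itself counted.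

In the case of one more pair from this class, estimate the difference at ωB97M-V/def2-TZVP by the one at B3LYP-D3(BJ)/def2-SVP; eight times out of ten the two lie within 0.9 kcal/mol; of the 350 ranked pairs the ranking survives in 297; the 0.4 kcal/mol of a difference compares with 2.9 kcal/mol for a reaction energy on its own: at least double; what is measured is the change of level, not the error of either level.

In this pair the difference changes by 0.4 kcal/mol, within the rule's 0.9 kcal/mol; the ranking is the same both times: the 3-chlorophenyl member lies lower at B3LYP-D3(BJ)/def2-SVP and at ωB97M-V/def2-TZVP.

How often such an estimate holds was counted on some computed cases of the class; for further cases it may hold less often.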